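The forecaster had before it the two drawn molecules, the bonds that change, the level of theory and the medium, and nothing that a calculation returns: no energy, no distance, no bond order. To fix the names, partner A is `COC(=O)[C:7](C#N)=[N+:8]=[N-:3]`, which bears N3, C7 and N8, and partner B is `C[C:6]#[C:5]CO`, which bears C5 and C6. In partner A the carbon C7 carries a methyl ester group and a cyano group and is joined through N8 to the terminal nitrogen N3. In partner B the triple bond C6-C5 has a methyl group on C6 and a hydroxymethyl group on C5. In the product a ring of five atoms has been closed, in which C7 is a saturated carbon that keeps both of its groups. As drawn, C7-C6 forms and N3-C5 forms, and no drawn bond breaks outright.

From these structures the forecaster reasoned toward four things. It thought that the whole cost should lie in deforming the two molecules and bringing them together, since nothing is cleaved. The forecaster judged the two groups on C7 to make partner A poor in electrons, and it expected the reaction to be driven mainly by donation from the alkyne. The forecaster pictured the alkyne, with its two alkyl-type substituents, as a weak donor, so the barrier should come out neither as high as for unactivated partners nor tiny. On geometry, the forecaster argued that the terminal nitrogen should reach C5 easily. It expected C7, which bears two substituents and would have to pyramidalize, to stay at the greater distance from the methyl-bearing C6. Finally, the forecaster assumed a strongly exothermic ring closure, in which two sigma bonds would be bought with pi bonds, and so it expected a transition state placed early on the path with both new contacts still long.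

The discussion now turns to what the calculation returns, beginning with geometry. The reacting atoms form a ring of five atoms at the saddle point, with the ester carbonyl group s-trans to the C7-N8 double bond, and the path has a single stage. On the carbon side, the optimised structure has C7-C6 measuring 2.34 Å at the transition state, against C7-C6 measuring 1.52 Å at the product end of the path. For this contact, the blind forecast of 2.45 Å for C7-C6 at the transition state is 0.11 Å longer than the calculated value and counts as a hit. On the nitrogen side the saddle point shows N3-C5 measuring 2.12 Å, to be set beside N3-C5 measuring 1.43 Å at the product end of the path. The blind forecast of 2.15 Å for N3-C5 at the transition state is 0.03 Å longer than the calculated value and counts as a hit.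

Distances alone leave open how much bonding has developed, and for that a convention is needed: by bond order is meant the Wiberg bond order in the IAO basis, by charge the IAO charge, at B3LYP-D3(BJ)/def2-SVP. By this measure, C7-C6 stands at 27% of its change in bond order at the transition state, and N3-C5 stands at 32% of its change in bond order. The calculation also returns a synchronicity of 0.92 at the transition state, and on average the two forming bonds stand at 29% of their change in bond order at the transition state. Concerning the position of the saddle point along the path, the blind forecast that the transition state would be early holds: the transition state is early.

The energies remain, and their convention has to be stated once: barriers are counted from the separated molecules; unless something else is named they are given in electronic energy, in the gas phase, at ωB97M-V/def2-TZVP//B3LYP-D3(BJ)/def2-SVP. The ring closure is computed with a reaction energy of -43.7 kcal/mol in electronic energy between the separate, relaxed molecules of the two sides at ωB97M-V/def2-TZVP//B3LYP-D3(BJ)/def2-SVP in the gas phase. At the level of the geometry optimisation the barrier can be taken apart, and the 24.9 kcal/mol of electronic energy to distort partner A, the 12.0 kcal/mol of electronic energy to distort partner B and the electronic interaction energy of -22.2 kcal/mol between them add up to the barrier of 14.7 kcal/mol in electronic energy above the separated molecules at B3LYP-D3(BJ)/def2-SVP in the gas phase. The refined single-point energy on the same geometries yields a 21.4 kcal/mol barrier in electronic energy above the separated molecules at ωB97M-V/def2-TZVP//B3LYP-D3(BJ)/def2-SVP in the gas phase. Against that figure, the blind forecast of 19.0 kcal/mol for the barrier in electronic energy above the separated molecules at ωB97M-V/def2-TZVP//B3LYP-D3(BJ)/def2-SVP in the gas phase lies 2.4 kcal/mol under the calculated value.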